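`COc1ccc([C:1]2=[C:6](C)[CH2:9][O:5][C:8](=O)[CH2:7]2)cc1>>COc1ccc([C:1]([C:6](C)=[CH2:9])=[CH2:7])cc1.O=[C:8]=[O:5]`

`C[C:6]1=[C:1](F)[CH2:7][C:8](=O)[O:5][CH2:9]1>>C[C:6]([C:1](F)=[CH2:7])=[CH2:9].O=[C:8]=[O:5]`

The two reactions shown share their class: either one, taken from left to right as drawn, is a retro-hetero-Diels-Alder loss of carbon dioxide from a 3,6-dihydro-2-pyranone to a diene.

One swap between the two drawings: C1 carries a 4-methoxyphenyl group in the 4-methoxyphenyl member and a fluorine atom in the fluoro member. Left-hand side of each reaction: a single molecule, a ring of six atoms with one oxygen and one carbonyl carbon among them. Right-hand side of each: two molecules, an open-chain diene and carbon dioxide.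

Bond bookkeeping, identical for both members. C7-C8 breaks and C9-O5 breaks; these two cuts open the ring and divide it into the two product molecules. C8 and O5 end up in the carbon dioxide, and O5-C8 rises to a double bond. C7, C1, C6 and C9 make up the diene chain, with C7 and C9 as its methylene ends. C7-C1 rises to a double bond, C6-C9 rises to a double bond, and C1-C6 drops to a single bond.

Where the swapped group sits: on C1 on both sides, so directly on an atom whose bonds change, through C7-C1 and C1-C6. On the right-hand side, C1 is an inner carbon of the diene. The two broken bonds are further off: C7 stands between C1 and C8, while C6 and C9 stand between C1 and O5. Fluorine is bonded straight to C1; in the 4-methoxyphenyl group, a benzene ring carbon is bonded to C1, with the methoxy group para to it.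

Neither kind of energy has structures of its own: structures and harmonic frequencies are those of B3LYP-D3(BJ)/def2-SVP; neither the level nor the medium changes: each number is a reaction energy at B3LYP-D3(BJ)/def2-SVP in the gas phase; lower means more negative or less positive, and a lower member is named only where the two differ by more than 1.0 kcal/mol; right-hand side less left-hand side, taken between the separate, relaxed molecules of the two sides: that is either member's reaction energy; each free energy is that of ideal gases at 1 atm and 298.15 K; one molecule ends as two in both reactions: translation and rotation are gained at the cost of vibration, a gain of entropy that the free energy counts and the electronic energy does not.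

For the reaction energy in electronic energy the calculation returns 4.7 kcal/mol for the 4-methoxyphenyl member and 1.7 kcal/mol for the fluoro member: the fluoro member is lower in reaction energy by 3.0 kcal/mol.

In free energy the 4-methoxyphenyl member shows a reaction energy of -9.7 kcal/mol, the fluoro member one of -11.6 kcal/mol; the difference comes to 1.9 kcal/mol, and the lower value belongs to the fluoro member.

The difference, the fluoro member's reaction energy less the 4-methoxyphenyl member's, is itself a reaction energy: that of a formal exchange, the fluoro member's reaction run forwards and the 4-methoxyphenyl member's run backwards.

On going from electronic energy to free energy the reaction energy of the 4-methoxyphenyl member shifts by -14.4 kcal/mol, the one of the fluoro member by -13.3 kcal/mol; the difference was -3.0 kcal/mol and becomes -1.9 kcal/mol: a change of 1.1 kcal/mol.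

In this class, where 300 pairs of 247 reactions are counted, a reaction energy shifts by 14.4 kcal/mol in the median, a difference by 0.5 kcal/mol (sizes only); eight in ten differences change by 1.2 kcal/mol at most; for the 215 pairs that can be ranked in electronic energy, the ranking in free energy is the same in 176, reversed in 1 and too close to call in 38; that count includes this pair.

If a further pair from the class is to be judged, the difference in free energy can be put equal to the one in electronic energy, a rule that is off by 1.2 kcal/mol or less eight times out of ten; in 176 of the 215 ranked pairs the lower member stays the same; for a single reaction energy the median shift is 14.4 kcal/mol, two times the difference's 0.5 kcal/mol or more; the 1.2 kcal/mol reflects how the differences scatter, not how accurate the harmonic treatment is.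

In this pair the difference changes by 1.1 kcal/mol, within the rule's 1.2 kcal/mol; the fluoro member stays the lower member, in electronic energy and in free energy.

How often such an estimate holds was counted on some computed cases of the class; for further cases it may hold less often.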